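`FC(F)(F)[C:7]1=[N:4][C@H:6](F)[CH2:5]1>>FC(F)(F)[C:7](=[CH2:5])/[N:4]=[CH:6]/F`

`CCC(=O)[C@H:6]1[CH2:5][C:7](C(F)(F)F)=[N:4]1>>CCC(=O)/[CH:6]=[N:4]/[C:7](C(F)(F)F)=[CH2:5]`

The two reactions shown share their class: either one, taken from left to right as drawn, is a four-electron ring opening of a 1-azetine.

Shared by the fluoro member and the propanoyl member: the left-hand side is a four-membered ring of one nitrogen and three carbons, with a trifluoromethyl group on the carbon that is double-bonded to the nitrogen. Labels for my later self: that carbon is C7, the nitrogen is N4, and the ring runs C7, N4, C6, C5 and back to C7. C5 is a ring methylene; C6 carries one hydrogen and the group that varies. The right-hand side of each reaction is an open chain, with C5 as a methylene end, then C7, N4 and C6 in a row. Bond changes, the same for both members: C5-C6 breaks, so the ring is gone. C5-C7 rises to a double bond, N4-C6 rises to a double bond, and C7-N4 drops to a single bond. The one group that changes sits on C6: a fluorine atom in the fluoro member, a propanoyl group in the propanoyl member, attached through its carbonyl carbon. On both sides it is bonded directly to C6, an atom whose bonds change: a ring carbon on the left, the end of the chain on the right.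

A reaction energy is, for both members, the difference between the reactant and the product, each at its lowest located minimum, left-hand side subtracted from right-hand side; lower means more negative or less positive, and a lower member is named only where the two differ by more than 1.0 kcal/mol; gas phase and electronic energy are common to the four reaction energies; the four numbers rest on the structures optimised at B3LYP-D3(BJ)/def2-SVP.

The reaction energies at B3LYP-D3(BJ)/def2-SVP are -14.1 kcal/mol (the fluoro member) and -10.0 kcal/mol (the propanoyl member); the fluoro member's reaction energy is the lower of the two, by 4.1 kcal/mol.

At ωB97M-V/def2-TZVP the fluoro member shows a reaction energy of -8.8 kcal/mol, the propanoyl member one of -4.0 kcal/mol: a difference of 4.8 kcal/mol, and the fluoro member lies lower.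

On paper, the propanoyl member's reaction forwards and the fluoro member's backwards add up to an exchange, whose energy is the propanoyl member's reaction energy less the fluoro member's.

On going from B3LYP-D3(BJ)/def2-SVP to ωB97M-V/def2-TZVP the reaction energy of the fluoro member shifts by +5.3 kcal/mol, the one of the propanoyl member by +6.0 kcal/mol; that takes the difference from +4.1 kcal/mol to +4.8 kcal/mol: a change of 0.7 kcal/mol.

Within the class (399 counted pairs from 336 reactions), one reaction energy shifts by 5.2 kcal/mol and a pair's difference by 0.8 kcal/mol (median sizes); in eight pairs out of ten the difference changes by 1.6 kcal/mol at most; for the 308 pairs that can be ranked at B3LYP-D3(BJ)/def2-SVP, the ranking at ωB97M-V/def2-TZVP is the same in 261, reversed in none and too close to call in 47; that count includes this pair.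

If the pair is a new one of this class, take the difference as it stands at B3LYP-D3(BJ)/def2-SVP and use that value at ωB97M-V/def2-TZVP: eight pairs out of ten stay within 1.6 kcal/mol; the lower member stays the lower in 261 of 308 pairs that can be ranked; for a single reaction energy the median shift is 5.2 kcal/mol, two times the difference's 0.8 kcal/mol or more; whether either level is right in itself, these counts do not say.

The rule, applied to this pair, misses by 0.7 kcal/mol, within the 1.6 kcal/mol allowed; the fluoro member stays the lower member, at B3LYP-D3(BJ)/def2-SVP and at ωB97M-V/def2-TZVP.

How often such an estimate holds was counted on some computed cases of the class; for further cases it may hold less often.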